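Which bonds have to be made and which broken between the labelled atoms in `COC(=O)[c:6]1[n:3][cH:2][cH:1][n:10][n:7]1.CS[C:9](C)=[CH2:4]>>COC(=O)[C@@:6]12[N:3]=[CH:2][C@@H:1]([N:10]=[N:7]1)[C@@:9](C)(SC)[CH2:4]2`? As drawn, from left to right, this step is a Diels-Alder reaction of an azine with an alkene. Two bonds have to be made, C6-C4 and C1-C9, and no pair of bonded atoms is parted; what is lost is the double bond of the alkene, as C4-C9 drops to a single bond. The azine `COC(=O)[c:6]1[n:3][cH:2][cH:1][n:10][n:7]1` is a six-membered ring of three carbons and three nitrogens, with the ring order C6, N3, C2, C1, N10, N7, and with N7 and N10 bonded to each other. Its C6 stands between N3 and N7 and carries the methyl ester group; its C1 stands between C2 and N10 and carries a hydrogen. The alkene `[CH2:4]=[C:9](C)SC` has a methylene end at C4, and its C9 carries a methyl group and a methylthio group. The product side holds one molecule, the bicycle `COC(=O)[C@@:6]12[CH2:4][C@:9](C)(SC)[C@@H:1]([CH:2]=[N:3]1)[N:10]=[N:7]2`. C6 and C1 are its bridgeheads, and three bridges of two atoms each join them: N3 with C2, N7 with N10, and C4 with C9. Within the ring of the azine, N7-N10 rises to a double bond and N3-C2 rises to a double bond. C6-N7, C6-N3, N10-C1 and C2-C1 drop to single bonds. The geometries come from B3LYP-D3(BJ)/def2-SVP and stay the same at both levels; the comparison is of electronic energies in the gas phase; by reaction energy is meant the difference between the separate, relaxed molecules of the two sides. For this step the calculation gives a reaction energy of -1.5 kcal/mol at B3LYP/def2-SVP and of -13.7 kcal/mol at B3LYP-D3(BJ)/def2-SVP, a shift of -12.2 kcal/mol. In this class, with 586 steps counted, the shift has its median at -10.4 kcal/mol; -12.3 kcal/mol to -8.6 kcal/mol holds eight of ten; this step is among those counted and lies inside that span. As to a further step of the class, the reaction energy at B3LYP-D3(BJ)/def2-SVP is estimated as the one at B3LYP/def2-SVP less 10.4 kcal/mol, give or take 1.9 kcal/mol (how far the span above reaches from its median); such a margin covers the move from one level to the other and says nothing of the error left at the second. Worked on this step, -1.5 kcal/mol less 10.4 kcal/mol makes -11.9 kcal/mol; at B3LYP-D3(BJ)/def2-SVP the calculation gives -13.7 kcal/mol; 1.8 kcal/mol apart, inside the margin.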